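`COC(=O)C[N+:8](=[CH2:2])[O-:5].O=C(C(F)(F)F)[CH:9]=[CH2:6]>>COC(=O)C[N:8]1[CH2:2][C@H:9](C(=O)C(F)(F)F)[CH2:6][O:5]1`

`CC[N+:8](=[CH2:2])[O-:5].O=C(C(F)(F)F)[CH:9]=[CH2:6]>>CC[N:8]1[CH2:2][C@@H:9](C(=O)C(F)(F)F)[CH2:6][O:5]1`

Taken from left to right as drawn, the one reaction is a 1,3-dipolar cycloaddition of a nitrone to an alkene and so is the other.

From one member to the other, one group on the nitrone is exchanged: the substituent on N8 is a (methoxycarbonyl)methyl group in the (methoxycarbonyl)methyl member and an ethyl group in the ethyl member. On the left-hand side of each reaction stand two separate molecules. One is the nitrone, with a double bond C2-N8, a formal positive charge on N8 and a formal negative charge on O5. The other is the alkene, with a double bond C9-C6 and a trifluoroacetyl group on C9; this molecule is the same in both members. On the right-hand side of each reaction stands one molecule, which has two bonds that the left-hand side lacks: C2-C9 forms and O5-C6 forms. C2-N8 drops to a single bond, and C9-C6 drops to a single bond. The formal charges on N8 and O5 are gone. The atoms N8, C2, C9, C6 and O5 make up a ring of five atoms on the right-hand side. The changed group stands on N8 on both sides: on the nitrone nitrogen on the left, on the ring nitrogen on the right. N8 is itself an atom whose bond to C2 changes, and it lies next to C2 and O5, where the new bonds form. The group holds no atom whose bonds change.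

The same structures, optimised at B3LYP-D3(BJ)/def2-SVP, are used for both kinds of energy, and the harmonic frequencies come from that level; one definition serves both members: right-hand side less left-hand side, taken between the separate, relaxed molecules of the two sides; lower means further towards the negative; at 1.0 kcal/mol or less apart, two reaction energies are too close to call; the four reaction energies are computed at B3LYP-D3(BJ)/def2-SVP for the gas phase; each free energy is that of ideal gases at 1 atm and 298.15 K; both reactions join two molecules into one; the entropy lost with the free motion of two molecules enters only the free energy, with a plus sign.

In electronic energy the (methoxycarbonyl)methyl member shows a reaction energy of -33.7 kcal/mol, the ethyl member one of -29.3 kcal/mol: the (methoxycarbonyl)methyl member is lower in reaction energy by 4.4 kcal/mol.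

In free energy the reaction energy of the (methoxycarbonyl)methyl member is -14.8 kcal/mol and that of the ethyl member -11.9 kcal/mol, so that the (methoxycarbonyl)methyl member lies 2.9 kcal/mol lower.

Subtracting the (methoxycarbonyl)methyl member's reaction energy from the ethyl member's gives the energy of a formal exchange: the ethyl member's reaction forwards, the (methoxycarbonyl)methyl member's backwards.

From electronic energy to free energy, +18.9 kcal/mol is the shift of the (methoxycarbonyl)methyl member's reaction energy and +17.4 kcal/mol that of the ethyl member's; that takes the difference from +4.4 kcal/mol to +2.9 kcal/mol: a change of 1.5 kcal/mol.

For 286 pairs from 353 reactions of the class, a reaction energy shifts by 17.5 kcal/mol in the median, a difference by 0.5 kcal/mol (sizes only); eight in ten differences change by 1.0 kcal/mol at most; of 195 pairs with a lower member in electronic energy, that member is still the lower in free energy in 174, the other one in none, and the call is too close in 21; this pair was itself counted.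

Given a further pair from this class, take the difference in free energy to be its value in electronic energy: within 1.0 kcal/mol of that value eight times out of ten; the ranking is kept in 174 of 195 ranked pairs; single reaction energies are shifted at least twice as much, 17.5 kcal/mol against 0.5 kcal/mol in the median; the 1.0 kcal/mol reflects how the differences scatter, not how accurate the harmonic treatment is.

This pair's own difference changes by 1.5 kcal/mol between the two settings, outside the rule's 1.0 kcal/mol; the ranking is the same both times: the (methoxycarbonyl)methyl member lies lower in electronic energy and in free energy.

How often such an estimate holds was counted on some computed cases of the class; for further cases it may hold less often.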